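Two small molecules stand on the left, and the groups on and next to their reacting atoms can be read straight off the drawing: `CN(C)C(=O)[CH:4]=[N+:9]=[N-:8].N#C[C:2]#[C:6]C#N>>CN(C)C(=O)[C@H:4]1[N:9]=[N:8][C:6](C#N)=[C:2]1C#N`. The step drawn here, read from left to right, is a 1,3-dipolar cycloaddition of a diazo compound to an alkyne.

In the diazo compound, C4 carries one hydrogen and the carbonyl carbon of a dimethylamide group, whose nitrogen bears two methyl groups. C4 is also double-bonded, as drawn, to N9, and N9 is double-bonded to the end nitrogen N8. N9 carries a formal positive charge and N8 a formal negative one. N8 bears no further atom.

The alkyne is a chain of four carbons capped by a nitrogen at each end. C2 and C6 are joined by the triple bond, and each of them carries one cyano group and no further atom. Swapping C2 and C6 gives the same molecule, so the two alkyne carbons are equivalent as drawn.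

Two bonds form: C4-C2 joins the carbon of the diazo compound to one alkyne carbon, and N8-C6 joins the end nitrogen to the other. C4-N9 drops to a single bond, and C2-C6 drops to a double bond. None of the drawn bonds breaks. At the saddle point the reacting atoms C4, C2, C6, N8 and N9 form a ring of five atoms, and the amide carbonyl group there is s-cis to the C4-N9 bond.

The product holds a five-membered ring of three carbons and two adjacent nitrogens. C4 now bears its hydrogen, the dimethylamide group, N9 and C2, and it is drawn as a stereocentre with one configuration. C2 and C6 each bear a cyano group, and the formal charges on N9 and N8 are gone.

In this class two molecules meet at the saddle point; level, geometries and harmonic frequencies: B3LYP-D3(BJ)/def2-SVP, gas phase; both barriers count from the separated molecules. The energy that vibrations keep at absolute zero, the zero-point energy, differs between starting point and saddle point: that difference is added. The barrier goes from 7.8 kcal/mol in electronic energy to 8.8 kcal/mol with zero-point energy: by +1.0 kcal/mol. Over 227 counted reactions of the class: a median of +0.8 kcal/mol, +0.5 kcal/mol to +1.2 kcal/mol for four in five. Among these reactions a correction of +0.8 kcal/mol brought the electronic barrier to the one with zero-point energy, within a margin of 0.4 kcal/mol, in at least four cases in five. 7.8 kcal/mol plus 0.8 kcal/mol makes 8.6 kcal/mol; computed: 8.8 kcal/mol; the gap, 0.2 kcal/mol, lies inside the margin.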